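At the top of the barrier in this step, how much of the product is already there? Start with the drawing: `C1CC1[C:5]#[N+:7][O-:9].COC[CH:8]=[S:4]>>COC[C@@H:8]1[O:9][N:7]=[C:5](C2CC2)[S:4]1`. As drawn, from left to right, this step is a 1,3-dipolar cycloaddition of a nitrile oxide to a thiocarbonyl group. Partner A is `[O-:9][N+:7]#[C:5]C1CC1`, which bears C5, N7 and O9, and partner B is `COC[CH:8]=[S:4]`, which bears S4 and C8.

What has to happen? Two bonds form, C5-S4 and O9-C8. The bond S4-C8 drops to a single bond, and C5-N7, drawn triple on the left, stands double on the right. Now look at the neighbours of the reacting atoms. C5 carries a cyclopropyl group, and C8 carries a methoxymethyl group and one hydrogen. Does one new bond get further than the other by the transition state? And what does reaching that point cost?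

Go to the saddle point itself, where the reacting atoms form a ring of five atoms. The optimised structure has C5-S4 at 2.49 Å and O9-C8 at 2.25 Å at the transition state. For comparison, the path ends with C5-S4 measuring 1.79 Å at the product end of the path and O9-C8 measuring 1.42 Å.

How far along is that? Here, by bond order is meant the Wiberg bond order in the IAO basis, by charge the IAO charge, at B3LYP-D3(BJ)/def2-SVP. C5-S4 stands at 24% of its change in bond order at the transition state, and O9-C8 stands at 25% of its change in bond order. O9-C8 and C5-S4 are about equally far along at the transition state. What about the bonds of the starting molecules? At that same point you find C5-N7 with a bond order of 2.17 at the transition state, S4-C8 with a bond order of 1.62 and O9-N7 with a bond order of 1.37. Where does this place the saddle point between the two ends? The transition state is early. Does the change come in stages? Along the path the bonds change in one stage.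

Now we turn to energies: unless something else is named, an energy here is a free energy (low modes after Grimme, 1 atm) at ωB97M-V/def2-TZVP on geometries from B3LYP-D3(BJ)/def2-SVP in the gas phase and a barrier is counted from the separated molecules. Which orbital pair lies closer? The gap from the HOMO of partner A to the LUMO of partner B at B3LYP-D3(BJ)/def2-SVP, 4.2 eV, is smaller than the gap from the HOMO of partner B to the LUMO of partner A at B3LYP-D3(BJ)/def2-SVP, 6.6 eV. Which way does charge go? Partner A has given up 0.07 e of charge at the transition state, and partner B has taken up 0.07 e of charge at the transition state.

What does bending each partner cost? The electronic distortion energy of partner A at B3LYP-D3(BJ)/def2-SVP in the gas phase, 12.8 kcal/mol, is larger than that of partner B, 3.6 kcal/mol. Bring the two bent partners together and the calculation gives an electronic interaction energy of -19.7 kcal/mol between the two distorted partners at the transition state at B3LYP-D3(BJ)/def2-SVP in the gas phase.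

How high is the top, then? You are looking at a 15.1 kcal/mol barrier in free energy (low modes after Grimme, 1 atm) above the separated molecules at ωB97M-V/def2-TZVP//B3LYP-D3(BJ)/def2-SVP in the gas phase. And where does the step end? The path finishes with a reaction energy of -33.1 kcal/mol in free energy (low modes after Grimme, 1 atm) between the separate, relaxed molecules of the two sides at ωB97M-V/def2-TZVP//B3LYP-D3(BJ)/def2-SVP in the gas phase.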